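`C/[N:8]=[CH:11]/[O:9][CH2:10][CH2:5][OH:6]`

Five bonds are at stake as drawn. C10-H5 forms and N8-H6 forms. C5-H5 breaks, O6-H6 breaks and O9-C10 breaks. The whole step reads `C/[N:8]=[CH:11]/[O:9][CH2:10][CH2:5][OH:6]>>C[NH:8][CH:11]=[O:9].[CH3:10][CH:5]=[O:6]`.

What does that do to the molecule? The reactant `C/[N:8]=[CH:11]/[O:9][CH2:10][CH2:5][OH:6]` is one chain. The methyl group sits on N8, N8 is doubly bonded to C11, C11 carries O9, and O9 is linked through C10 and C5 to the hydroxyl oxygen O6. Once O9-C10 breaks, the chain falls into two molecules, `CNC=O` and `CC=O`.

Where do the two hydrogens go? H6 leaves the hydroxyl oxygen O6 and ends on N8 at the other end of the chain. H5 moves from C5 to the neighbouring carbon C10, which turns into a methyl group.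

What happens to the bonds that stay? C5-O6 rises to a double bond, and this gives the aldehyde. N8-C11 drops to a single bond. C11-O9 rises to a double bond, and this gives the amide.

What shape does the saddle point take? There the reacting atoms form a ring of eight atoms. The saddle point and the minima on both sides of it were optimised at B3LYP-D3(BJ)/def2-SVP, and every other level named below is a single point on those structures.

Two questions are open. How high is the barrier of this step at each level? By how much does each of the other levels differ from the geometry's own?

An energy needs its convention, which is this: the level is B3LYP-D3(BJ)/def2-SVP in the gas phase and the energies are given in electronic energy, unless something else is named; a barrier is counted from the minimum at the reactant end of the path.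

How high, then? In the calculation, the barrier in electronic energy above the minimum at the reactant end of the path in the gas phase, always with the saddle point and the minima on both sides as optimised at B3LYP-D3(BJ)/def2-SVP, comes to 43.0 kcal/mol at B3LYP-D3(BJ)/def2-SVP, 43.2 kcal/mol at B3LYP/def2-SVP, 50.0 kcal/mol at M06-2X/def2-TZVP and 46.9 kcal/mol at ωB97M-V/def2-TZVP.

What of the reaction energy? The geometry's own level has a reaction energy of -18.3 kcal/mol in electronic energy between the minima at the two ends of the path at B3LYP-D3(BJ)/def2-SVP in the gas phase. With the dispersion term left out, the result is a reaction energy of -20.1 kcal/mol in electronic energy between the minima at the two ends of the path at B3LYP/def2-SVP//B3LYP-D3(BJ)/def2-SVP in the gas phase. The next single point yields a reaction energy of -11.8 kcal/mol in electronic energy between the minima at the two ends of the path at M06-2X/def2-TZVP//B3LYP-D3(BJ)/def2-SVP in the gas phase. The remaining one yields a reaction energy of -15.5 kcal/mol in electronic energy between the minima at the two ends of the path at ωB97M-V/def2-TZVP//B3LYP-D3(BJ)/def2-SVP in the gas phase.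

What does the dispersion term do to the barrier? Here, at B3LYP-D3(BJ)/def2-SVP, in electronic energy, the D3(BJ) dispersion term moves the barrier, counted from the minimum at the reactant end of the path, by 0.2 kcal/mol, which counts as about the same.

Now the two levels with the other basis set, in the order used above. For the one, set against B3LYP-D3(BJ)/def2-SVP, M06-2X/def2-TZVP//B3LYP-D3(BJ)/def2-SVP raises the barrier, counted from the minimum at the reactant end of the path, by 7.0 kcal/mol, both in electronic energy in the gas phase.

For the other, set against B3LYP-D3(BJ)/def2-SVP, ωB97M-V/def2-TZVP//B3LYP-D3(BJ)/def2-SVP raises the barrier, counted from the minimum at the reactant end of the path, by 3.9 kcal/mol, both in electronic energy in the gas phase.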